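Start with what sits on the reacting atoms in `C[C:2](C)=[S+:9][O-:8].COC[C:1](C(=O)OC)=[CH2:4]>>COC[C@@:1]1(C(=O)OC)[O:8][S:9][C:2](C)(C)[CH2:4]1`. You have two molecules on the left. In `C[C:2](C)=[S+:9][O-:8]`, C2 carries two methyl groups and a double bond to S9, and S9 carries O8. The drawing puts a formal positive charge on S9 and a formal negative charge on O8. In `[CH2:4]=[C:1](COC)C(=O)OC`, C1 carries an ester group and a methoxymethyl group, and a double bond joins it to C4, a methylene end with two hydrogens.

Which atoms meet? Read the right-hand side, `COC[C@:1]1(C(=O)OC)[CH2:4][C:2](C)(C)[S:9][O:8]1`. You find C4 joined to C2, and you find O8 joined to C1. So O8 ends on the carbon that holds the ester group, and C2 ends on the methylene carbon. C2-C4 is a new bond. O8-C1 is a new bond as well. What becomes of the two double bonds? C2-S9 drops to a single bond, and C4-C1 drops to a single bond. S9 and O8 stay joined, and the formal charges are gone from the drawing.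

How large is the ring in the product? Count round it: C1, O8, S9, C2, C4 and back to C1, which makes five atoms. What does each ring carbon hold? C1 ends up with four different groups, C2 keeps its two methyl groups, and C4 keeps its two hydrogens. At the saddle point the reacting atoms form a ring of five atoms, and the saddle's shape is endo, with the ester carbonyl group s-cis to the reacting C4-C1 double bond.

Each number in a solvent rests on single points at the gas-phase geometries, in electronic energy at B3LYP-D3(BJ)/def2-SVP, and is set against the gas phase; the barrier is counted from the complex of the two partners; up to 0.5 kcal/mol counts as about the same. For this step the calculation gives a barrier of 16.6 kcal/mol in the gas phase. Acetonitrile leaves the barrier unchanged to the tenth of a kcal/mol in the conductor-like model and lowers it by 0.5 kcal/mol in SMD: both count as about the same as in the gas phase. Toluene lowers the barrier by 0.1 kcal/mol in the conductor-like model and lowers it by 0.3 kcal/mol in SMD: both count as about the same as in the gas phase. Between the two solvents in the conductor-like model the barrier differs by 0.1 kcal/mol, which counts as about the same. The charges are IAO charges. The labelled atoms are C1, C2, C4, O8 and S9 as drawn: C2-C4 forms, O8-C1 forms, C2-S9 drops to a single bond and C4-C1 drops to a single bond. Signs aside, the labelled atoms bear 0.41 e less charge at the transition state than at the reactant end of the path. Take 100 steps computed alike whose labelled atoms bear over 0.10 e less charge, signs aside, at the transition state: acetonitrile in the conductor-like model lowers the barrier in 31 of them, leaves it about the same in 35 and raises it in 34; this step is among the 35 with about the same barrier; in SMD acetonitrile leaves this step's barrier about the same. This step's gas-phase barrier is better taken from ωB97M-V/def2-TZVP, which on the same geometries gives 23.9 kcal/mol.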